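`CC(=O)OC[N+:4]([BH-:7](C)C)=[CH2:8]>>CC(=O)OC[N:4]([B:7](C)C)[CH3:8]`

`C[BH-:7](C)[N+:4](Cc1ccccc1)=[CH2:8]>>C[B:7](C)[N:4](Cc1ccccc1)[CH3:8]`

As drawn, from left to right, either reaction is a hydride shift from boron to carbon in the Lewis adduct of a borane and an imine.

Both reactions share one core. Boron B7 carries two methyl groups and the hydrogen H7 and is bonded to N4, and N4 is joined by a double bond to the methylene carbon C8. B7 bears a formal negative charge and N4 a formal positive charge. In each reaction the H7-C8 bond forms and the B7-H7 bond breaks, with H7 shifting from boron to carbon in the same step, and C8-N4 drops to a single bond. The one group that differs is the third substituent on N4. In the acetoxymethyl member it is a methylene carbon bearing the oxygen of an acetate ester; in the benzyl member it is a methylene carbon bearing a phenyl ring. It stands directly on N4, an atom that keeps all its neighbours and is bonded to both B7 and C8, the two atoms between which H7 shifts. None of the group's own bonds form or break. The acetoxymethyl member gives `C[B:7](C)[N:4]([CH3:8])COC(C)=O` and the benzyl member gives `C[B:7](C)[N:4]([CH3:8])Cc1ccccc1`. These products carry no formal charges: B7 keeps its two methyl groups and its bond to N4, and C8, now holding the former H7, is a methyl group on N4.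

One set of geometries, from B3LYP-D3(BJ)/def2-SVP, serves both kinds of energy, and the harmonic frequencies come from there too; no lower barrier is named where the two lie within 1.0 kcal/mol; the level and the medium stay the same throughout: B3LYP-D3(BJ)/def2-SVP, in the gas phase; a barrier means, for both members, the height above the reactant at its lowest located minimum; zero-point-corrected means that the zero-point energy of the harmonic vibrations is added to the electronic energy.

The barriers in electronic energy are 25.4 kcal/mol for the acetoxymethyl member and 28.5 kcal/mol for the benzyl member, a gap of 3.1 kcal/mol with the acetoxymethyl member as the lower.

In the zero-point-corrected energy one finds a barrier of 24.4 kcal/mol for the acetoxymethyl member and of 27.0 kcal/mol for the benzyl member, a gap of 2.6 kcal/mol with the acetoxymethyl member as the lower.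

From electronic energy to the zero-point-corrected energy the acetoxymethyl member's barrier moves by -1.0 kcal/mol and the benzyl member's by -1.5 kcal/mol; with its sign, as the benzyl member's barrier less the acetoxymethyl member's, the gap reads +3.1 kcal/mol and then +2.6 kcal/mol: a move of 0.5 kcal/mol.

For the 115 pairs counted in this class, which 80 reactions make up, the sizes of the moves have these medians: 1.3 kcal/mol for a barrier, 0.3 kcal/mol for a gap; for eight of ten gaps the move is 0.4 kcal/mol or less; among the 75 pairs with a called gap in electronic energy the order is the same in the zero-point-corrected energy for 72, the other way round for none and too close to call for 3; the count takes in this pair too.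

When a further pair of the class is taken up, what the gap is in electronic energy serves as the estimate in the zero-point-corrected energy, and eight of ten stay within 0.4 kcal/mol of that; a single barrier is another matter: its median move, 1.3 kcal/mol, is at least twice the gap's, 0.3 kcal/mol; these numbers are on the change of the kind of energy alone, not on how true the harmonic treatment is.

For this pair the gap's move is 0.5 kcal/mol: beyond the 0.4 kcal/mol that covers eight cases of ten; the acetoxymethyl member has the lower barrier in electronic energy and in the zero-point-corrected energy alike: the order holds.

How often such an estimate holds was counted on some computed cases of the class; for further cases it may hold less often.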